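A careful reader trusts only what the drawing shows, so the drawing comes at the start: `C[C:5]1=[CH:2][C@@H:1](Cc2ccccc2)[O:4]1>>C[C:5](/[CH:2]=[CH:1]/Cc1ccccc1)=[O:4]`. On the left stands a four-membered ring with one oxygen among its atoms. C5 carries the methyl group, is bonded to O4, and shares the drawn double bond with C2. C2 carries one hydrogen and nothing else outside the ring. C1 carries one hydrogen and the benzyl group, and it is the stereocentre of the drawing. O4 bridges C1 and C5. On the right the ring has gone: the same atoms stand in an open chain, with the methyl group still on C5 and the benzyl group still on C1.

The bookkeeping can be done by eye. O4-C1 breaks. O4-C5 rises to a double bond. C2-C1 rises to a double bond. C5-C2 drops to a single bond.

The step drawn here, read from left to right, is a four-electron ring opening of a 2H-oxete.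

The bonds to keep in view are O4-C1, O4-C5, C2-C1 and C5-C2. What still has to be known? How high does the energy go between the two ends of the path? Where along the path does the transition state lie? In how many stages do the bonds change? And how does the energy of the product end compare with that of the reactant end?

Each answer needs a number, and a number means little until its terms are fixed. Here the level is B3LYP-D3(BJ)/def2-SVP in the gas phase and the energies are given in electronic energy, unless something else is named; a barrier is counted from the minimum at the reactant end of the path. As for the bonds, the bond orders are of Wiberg's kind, in the IAO basis.

O4-C1 is the one bond drawn as breaking. The thing to watch along the path is the distance between O4 and C1, with the bond order that remains. Where do those two atoms stand partway up the climb, and how high is the energy there? At 22% of the stretch of the path in which the bonds change the electronic energy at B3LYP-D3(BJ)/def2-SVP in the gas phase is 18.4 kcal/mol above the minimum at the reactant end of the path, with O4-C1 at 1.77 Å (bond order 0.77).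

The next thing to pin down is the top of the path. Where does it lie? The transition state lies at 54% of the stretch of the path in which the bonds change. A position along the stretch is one measure; how far have the bond changes come there? Judged by how far the bond changes have come, the transition state is central. And the breaking bond on its own? O4-C1 reaches half of its change at 55% of the stretch of the path in which the bonds change.

How high is the top? The calculation finds a barrier in electronic energy above the minimum at the reactant end of the path at B3LYP-D3(BJ)/def2-SVP in the gas phase that comes to 25.0 kcal/mol. Beside it stands a barrier in electronic energy above the minimum at the reactant end of the path at ωB97M-V/def2-TZVP//B3LYP-D3(BJ)/def2-SVP in the gas phase that comes to 27.9 kcal/mol.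

Then the question of the stages. Does the course of the bond changes divide into parts? Along the path the bonds change in one stage.

One more look at O4 and C1 remains, at a point past the top. What is left of their bond there? At 97% of the stretch of the path in which the bonds change the electronic energy at B3LYP-D3(BJ)/def2-SVP in the gas phase is 13.4 kcal/mol above the minimum at the reactant end of the path, with O4-C1 at 2.29 Å (bond order 0.12). At 97% of that stretch the path is not yet at its end: the energy there lies 40.1 kcal/mol above the minimum at the product end of the path. The step has a -26.7 kcal/mol reaction energy in electronic energy between the minima at the two ends of the path at B3LYP-D3(BJ)/def2-SVP in the gas phase.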